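We start with the bonds in `FC(F)(F)/[C:1](=[CH:4]/[C:3](c1ccccc1)=[O:7])[O:5][SiH3:8]>>FC(F)(F)[C:1](/[CH:4]=[C:3](/c1ccccc1)[O:7][SiH3:8])=[O:5]`: O7-Si8 forms and O5-Si8 breaks. The step drawn here, read from left to right, is a 1,5-shift of a silyl group between the two oxygens of a silyl enol ether of a 1,3-dicarbonyl compound. Let us read the drawing slowly. The silicon begins on O5, and O5 is attached to C1, the carbon that carries the trifluoromethyl group. C3 carries the phenyl ring and the carbonyl oxygen O7, and C4, with its one hydrogen, links C1 and C3. The rest of the chain has to reorganise as well: C1-O5 rises to a double bond, C3-C4 rises to a double bond, O7-C3 drops to a single bond, and C4-C1 drops to a single bond. So the carbonyl group stands beside the phenyl ring on the left of the arrow and beside the trifluoromethyl group on the right.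

How high is the saddle point between these two structures? Does that height stay put as we walk from one kind of energy to the next? From where do we count it? And where does the step lead?

What follows is electronic energy at ωB97M-V/def2-TZVP on geometries from B3LYP-D3(BJ)/def2-SVP in the gas phase wherever nothing else is named, with each barrier counted from the reactant at its lowest located minimum. We begin with the bare electronic energy, and the calculation places the saddle point at a barrier of 6.5 kcal/mol in electronic energy above the reactant at its lowest located minimum at ωB97M-V/def2-TZVP//B3LYP-D3(BJ)/def2-SVP in the gas phase. Zero-point energy comes into the count next, and we write down a barrier of 6.3 kcal/mol in electronic energy with zero-point energy above the reactant at its lowest located minimum at ωB97M-V/def2-TZVP//B3LYP-D3(BJ)/def2-SVP in the gas phase.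

The enthalpy of activation is the heat content of the saddle point minus that of the reactant, with the vibrational energy and the thermal energy of both included. For our step, the computed value is a barrier of 5.8 kcal/mol in enthalpy above the reactant at its lowest located minimum at ωB97M-V/def2-TZVP//B3LYP-D3(BJ)/def2-SVP in the gas phase.

Free energy is the next rung of the ladder, and there we find a barrier of 7.6 kcal/mol in free energy (harmonic, 1 atm) above the reactant at its lowest located minimum at ωB97M-V/def2-TZVP//B3LYP-D3(BJ)/def2-SVP in the gas phase. Changing the treatment of the low modes brings us to a barrier of 7.0 kcal/mol in free energy (low modes after Grimme, 1 atm) above the reactant at its lowest located minimum at ωB97M-V/def2-TZVP//B3LYP-D3(BJ)/def2-SVP in the gas phase. Then comes the standard state. The harmonic treatment gives a barrier of 7.6 kcal/mol in free energy (harmonic, 1 M) above the reactant at its lowest located minimum at ωB97M-V/def2-TZVP//B3LYP-D3(BJ)/def2-SVP in the gas phase. The low-mode treatment gives a barrier of 7.0 kcal/mol in free energy (low modes after Grimme, 1 M) above the reactant at its lowest located minimum at ωB97M-V/def2-TZVP//B3LYP-D3(BJ)/def2-SVP in the gas phase.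

What about the starting point of the count? Our step involves one molecule, with no two partners to pull apart. The minimum at the reactant end of the path is a starting point of its own, and from there the calculation reports a barrier of 6.5 kcal/mol in electronic energy above the minimum at the reactant end of the path at ωB97M-V/def2-TZVP//B3LYP-D3(BJ)/def2-SVP in the gas phase.

Where does the step lead? The path ends with a reaction energy in electronic energy between the minima at the two ends of the path at ωB97M-V/def2-TZVP//B3LYP-D3(BJ)/def2-SVP in the gas phase that comes to 1.1 kcal/mol. We also note a reaction energy in electronic energy between the minima at the two ends of the path at B3LYP-D3(BJ)/def2-SVP in the gas phase that comes to 0.7 kcal/mol.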